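`COC(=O)C[N+:3](=[CH2:1])[O-:2].C1CC1[N:4]=[CH2:5]`

Student: Which bonds change when this nitrone adds to this imine, and how high is the barrier on the way?

Tutor: Two bonds have to be made, C1-C5 and O2-N4, in `COC(=O)C[N+:3](=[CH2:1])[O-:2].C1CC1[N:4]=[CH2:5]>>COC(=O)C[N:3]1[CH2:1][CH2:5][N:4](C2CC2)[O:2]1`. None of the drawn bonds breaks outright. C1-N3 drops to a single bond, and C5-N4 drops to a single bond. As drawn, from left to right, this step is a 1,3-dipolar cycloaddition of a nitrone to an imine. This way round is one of two ways in which these two partners could add; calculation alone does not settle which way such partners take in an experiment.

Let us read the two partners slowly. In `[CH2:1]=[N+:3]([O-:2])CC(=O)OC` the nitrogen N3 carries three neighbours: the methylene end C1, the oxygen O2 and a methylene that leads to the ester group. As drawn, N3 bears a formal positive charge and O2 a formal negative charge. In `[CH2:5]=[N:4]C1CC1` the nitrogen N4 holds the cyclopropyl group and is double-bonded to the methylene end C5. Each new bond joins an atom of one partner to an atom of the other: C1 of the nitrone to C5 of the imine, O2 of the nitrone to N4 of the imine.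

In `COC(=O)C[N:3]1[CH2:1][CH2:5][N:4](C2CC2)[O:2]1` there is a five-membered ring. Going round it, the atoms run N3, C1, C5, N4, O2 and back to N3. O2 now has N3 and N4 as its neighbours, and C1 and C5 are joined as two methylene groups. The formal charges on N3 and O2 are gone as drawn. The transition state on this path is exo.

Now to the path: what follows is electronic energy at B3LYP-D3(BJ)/def2-SVP in the gas phase, with each barrier counted from the complex of the two partners, wherever nothing else is named. By bond order is meant the Wiberg bond order in the IAO basis, by charge the IAO charge.

Where does the transition state lie? The transition state lies at 48% of the stretch of the path in which the bonds change. Look at C1-C5 and O2-N4 at that spot: the point at 48% of the stretch of the path in which the bonds change has an electronic energy at B3LYP-D3(BJ)/def2-SVP in the gas phase of 22.6 kcal/mol above the complex of the two partners, with 1.93 Å for C1-C5 (bond order 0.53), 2.29 Å for O2-N4 (0.28).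

How high is that climb? The climb comes out as a barrier of 22.6 kcal/mol in electronic energy above the complex of the two partners at B3LYP-D3(BJ)/def2-SVP in the gas phase. Beside it stands a barrier of 25.1 kcal/mol in electronic energy above the complex of the two partners at ωB97M-V/def2-TZVP//B3LYP-D3(BJ)/def2-SVP in the gas phase.

How far have the two forming bonds come at the transition state? At the transition state the two forming bonds stand, on average, at 43% of their change in bond order; under 40% counts as early and over 60% as late, so it is central; the per cent of the stretch measures something else, the place on the way. Along the path the bonds change in one stage.

Go on to the same two bonds, C1-C5 and O2-N4: the point at 97% of the stretch of the path in which the bonds change has an electronic energy at B3LYP-D3(BJ)/def2-SVP in the gas phase of 11.6 kcal/mol above the complex of the two partners, with 1.56 Å for C1-C5 (bond order 0.95), 1.66 Å for O2-N4 (0.77). The path goes on beyond the point at 97% of that stretch: the energy there is still 2.9 kcal/mol above the minimum at the product end of the path. Overall the step has a reaction energy of 8.7 kcal/mol in electronic energy between the minima at the two ends of the path at B3LYP-D3(BJ)/def2-SVP in the gas phase.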